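`c1cc([S@:1]([CH2:2][CH:6]=[CH2:9])=[O:7])co1`

Start with the ring of five reacting atoms, S1, C2, C6, C9 and O7, and keep your eye on it throughout the reaction `c1cc([S@:1]([CH2:2][CH:6]=[CH2:9])=[O:7])co1>>c1cc([S:1][O:7][CH2:9][CH:6]=[CH2:2])co1`. As drawn, from left to right, this step is a [2,3]-sigmatropic rearrangement of an allylic sulfoxide or selenoxide (the Mislow-Evans type). Now trace the ring on the drawing. What has to change? C9-O7 forms and C2-S1 breaks. Around the same ring, C6-C2 rises to a double bond, C9-C6 drops to a single bond, and S1-O7 drops to a single bond. What sits on these atoms? S1 carries a furan ring on both sides of the arrow, C2 is a methylene group on sulfur, and C9 is the methylene end of the double bond in the reactant. So you have two open questions. Does the old bond to sulfur give way while the new bond to oxygen is still forming, or do the two keep pace? And what does the climb cost?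

Go to the transition state. How long are the two bonds there? The optimised structure has C9-O7 at 2.10 Å and C2-S1 at 2.48 Å at the transition state. For comparison, the two ends of the path have C2-S1 measuring 1.90 Å at the reactant end of the path and C9-O7 measuring 1.43 Å at the product end of the path.

Lengths alone leave you short of a measure of progress, so turn to bond orders. For what follows, bond orders are Wiberg bond orders in the IAO basis and charges are IAO charges, at B3LYP-D3(BJ)/def2-SVP. The saddle point carries C9-O7 with a bond order of 0.34 at the transition state and C2-S1 with a bond order of 0.33. How far has each bond come? C9-O7 stands at 34% of its change in bond order, and C2-S1 stands at 58% of its change in bond order. Which one moves first? Along the path C9-O7 lags behind C2-S1. And the three-carbon chain? There you find C6-C2 with a bond order of 1.47 at the transition state and C9-C6 with a bond order of 1.48. The link between sulfur and oxygen stands at S1-O7 with a bond order of 1.17.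

What happens to the charges on that pair of atoms? The reactant has S1 with a charge of 1.06 e at the reactant end of the path and O7 with a charge of -0.87 e. Set beside these, the saddle point has S1 with a charge of 0.72 e at the transition state and O7 with a charge of -0.70 e.

Where does this point lie between the two ends? The two forming and breaking bonds have made 46% of their change in bond order on average, and this is a central transition state. Is there any intermediate stop on the way? The path has a single stage.

Now you can ask for the price. The level is ωB97M-V/def2-TZVP//B3LYP-D3(BJ)/def2-SVP in the gas phase, the energies are given in free energy (harmonic, 1 atm) and a barrier is counted from the minimum at the reactant end of the path, unless something else is named. For this rearrangement the calculation gives a barrier of 24.1 kcal/mol at ωB97M-V/def2-TZVP//B3LYP-D3(BJ)/def2-SVP in the gas phase, in free energy (harmonic, 1 atm), above the minimum at the reactant end of the path. What about a surrounding medium? Going from the gas phase to a conductor-like polarizable continuum model of acetonitrile at B3LYP-D3(BJ)/def2-SVP, in electronic energy, raises the barrier, counted from the reactant at its lowest located minimum, by 2.8 kcal/mol. And where does the step end? The path closes with a reaction energy of -1.1 kcal/mol at ωB97M-V/def2-TZVP//B3LYP-D3(BJ)/def2-SVP in the gas phase, in free energy (harmonic, 1 atm), between the minima at the two ends of the path. By experiment, the equilibrium between an allylic sulfoxide and its sulfenate usually lies on the side of the sulfoxide.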